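In `C1C[C:6](=[O+:1][BH3-:9])CCO1>>C1C[CH:6]([O:1][BH2:9])CCO1`, the bond to be made is H9-C6 and the bond to be broken is B9-H9. The step drawn here, read from left to right, is a hydride shift from boron to carbon in the Lewis adduct of a borane and a carbonyl compound. The reactant, `[BH3-:9][O+:1]=[C:6]1CCOCC1`, is built on a saturated six-membered ring of five carbon atoms and one oxygen atom. C6 is the ring's carbonyl carbon; it stands across the ring from the ring oxygen, with two methylene groups between them on either side. Outside the ring C6 has one partner, O1, joined to it by a double bond. O1 carries a second bond, to B9, and with it a formal positive charge. B9 bears three hydrogen atoms, H9 among them, and a formal negative charge, so the two charges sit on neighbouring atoms and the molecule as a whole is neutral. C6 bears no hydrogen atom in this structure; its neighbours are O1 and the two ring methylene carbons. H9 is bonded to B9 alone, and the atoms H9, B9, O1 and C6 form an open chain in that order. The ring oxygen and the four methylene groups take no part in the bonds that change. B9-O1 is drawn as a single bond on both sides of the arrow. C6-O1 drops to a single bond. In the product, `[BH2:9][O:1][CH:6]1CCOCC1`, C6 has four neighbours, the former H9 among them, B9 bears two hydrogen atoms and O1, and neither O1 nor B9 carries a formal charge. In this class one molecule passes through the saddle point; level, geometries and harmonic frequencies: B3LYP-D3(BJ)/def2-SVP, gas phase; both barriers count from the reactant at its lowest located minimum. Zero-point energy is what a molecule's vibrations keep at absolute zero; a barrier takes in its change from starting point to saddle point. In electronic energy 19.2 kcal/mol, with zero-point energy 18.0 kcal/mol: this reaction's correction comes to -1.2 kcal/mol. In the 177 reactions counted for this class the median correction is -0.9 kcal/mol, four in five from -1.2 kcal/mol to -0.7 kcal/mol. Taking 0.9 kcal/mol off the electronic barrier of each of these reactions gave the one with zero-point energy to within 0.3 kcal/mol in at least four cases in five: the margin to keep. 19.2 kcal/mol less 0.9 kcal/mol leaves 18.3 kcal/mol; computed: 18.0 kcal/mol; the gap, 0.3 kcal/mol, lies inside the margin.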